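The forecaster pictured a cyclic arrangement on seeing this reaction: `c1c(ccc(c1)F)/[N:1]=[CH:8]/c1c2c(cccc2)sc1-c1c(cccc1)Cl.[C@@H]1([N:5](CCC1)/[CH:2]=[CH:7]\C)[C:6](=O)[OH:10]>>[C@@H]1(/[N+:5](=[CH:2]\[C@@H:7](C)[C@H:8]([NH:1]c2ccc(F)cc2)c2c3ccccc3sc2-c2ccccc2Cl)CCC1)[C:6](=O)[O-:10]`. The step is an addition of a proline enamine to an imine. In the reactants C7 carries a methyl group and is double-bonded to C2, and C2 is bonded to N5 of the proline ring. That ring holds a carboxylic acid group, whose O10 bears H10. In the imine, C8 is double-bonded to N1. N1 carries a fluorophenyl ring, and C8 carries a benzothiophene ring system with a chlorophenyl group on the neighbouring ring carbon. Two bonds form, C8-C7 and N1-H10, and one breaks, H10-O10. C2-C7 becomes a single bond, N1-C8 turns into a single bond, and N5-C2 rises to a double bond. In the product N5 bears a positive charge and O10 a negative one.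

The forecaster reasoned that the enamine would be strongly electron-rich. It expected efficient activation of the imine by the acid, and that this pairing should help the step. The large benzothiophene group with its chlorophenyl neighbour should hinder approach to C8 and cost something. The aryl group on N1 should help by stabilising the charge on nitrogen. The forecaster judged that the proton transfer would neutralise much of the separated charge through close ion pairing. The forecaster concluded with one figure for the barrier. The forecaster pictured a fairly advanced but long C8-C7 bond at the saddle point, and it argued that hindrance at C8 should stretch that bond slightly. The forecaster reasoned that N1 would grow far more basic than the carboxylate as it gained electron density. The proton should then have shifted well toward N1 at the saddle, and H10-O10 should be clearly stretched beyond a normal hydroxyl length, with H10 roughly shared between oxygen and nitrogen.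

The neural network potential OrbMol v2 yielded energies and structures. The scale is gas-phase electronic energy, from the two partners' complex, if nothing else is said. The calculation returns a 19.5 kcal/mol barrier, and the blind guess of 10.0 kcal/mol for the barrier lies 9.5 kcal/mol under the calculated value. Next comes a 4.4 kcal/mol reaction energy between the two end minima. The path was followed from a single starting conformer.

The contact between the two carbon atoms shows a C8-C7 separation of 2.31 Å in the transition state, and the guess of 2.05 Å for C8-C7 is 0.26 Å shorter than the calculated value. For comparison, the same pair of atoms shows C8-C7 at 1.59 Å at the path's end. The bond orders are Wiberg values, by GFN2-xTB. The forming bond carries a C8-C7 bond order of 0.25 in the transition state, beside a C2-C7 bond order of 1.47 in the enamine unit. The imine unit shows an N1-C8 bond order of 1.37, and the bond from C2 to the ring nitrogen shows an N5-C2 bond order of 1.35. The carboxyl group contributes an O10-C6 bond order of 1.41. The two bonds at H10 carry an N1-H10 bond order of 0.77 and an H10-O10 bond order of 0.11. On the nitrogen side the geometry shows an N1-H10 separation of 1.06 Å in the transition state, next to an N1-H10 distance of 1.02 Å at the product end. On the oxygen side the acid group has an H10-O10 separation of 0.98 Å in the path's first minimum. Against this stands an H10-O10 distance of 1.58 Å in the transition state, and the guess of 1.20 Å for H10-O10 is 0.38 Å shorter than the calculated value. The potential approximates ωB97M-V/def2-TZVPD. The energy of the saddle point was lowered by three tenths of a kcal/mol, a correction fitted to DFT on similar steps.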